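What happens when these two molecules meet, `[CH2:5]=[NH+:3][CH2-:6].C[Si](C)(C)CC[C:1]#[CH:9]>>C[Si](C)(C)CC[C:1]1=[CH:9][CH2:5][NH:3][CH2:6]1`, and what does the transition state of the step look like?

Let us take this slowly and begin where the forecaster began, with nothing but the structures. At first sight the forecaster thought that C5 and C6 were equivalent ends, both with high electron density in a high-lying occupied orbital.

Now look at what is drawn. N3 stands between C5 and C6. C5 is double bonded to N3, which carries the positive charge, and C6 carries the negative charge. In the other molecule, C1 and C9 share a triple bond. C9 bears a hydrogen, and C1 bears the chain that ends in the trimethylsilyl group. Two bonds form, C5-C9 and C6-C1, so a ring of five atoms closes, C5-N3 drops to a single bond, and C1 and C9 stay joined by a double bond in the product.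

As drawn, from left to right, this step is a 1,3-dipolar cycloaddition of an azomethine ylide to an alkyne.

Partner A is `[CH2:5]=[NH+:3][CH2-:6]`, which bears N3, C5 and C6, and partner B is `[CH:9]#[C:1]CC[Si](C)(C)C`, which bears C1 and C9.

Back to the reasoning from the structures. The forecaster judged partner A to be an extremely reactive dipole with a very high frontier orbital. The gap to the empty orbital of partner B should be small, even with no activating group on the alkyne. It reasoned that the alkyl chain would raise that empty orbital slightly, and that the barrier would sit somewhat above that of an electron-poor alkyne. The forecaster reasoned that the strongly exothermic change should bring an early transition state with long forming bonds. The forecaster argued that any difference between the forming bonds would come from the alkyne, since the ends of partner A were equivalent. It guessed that C9 would carry the larger orbital coefficient and that C5-C9 would form ahead of C6-C1.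

Now we turn to the calculation, and we begin at the saddle point itself. The optimised structure has a single imaginary frequency of 296i cm-1. Take the new bond at C9 to begin with. The saddle point shows C5-C9 measuring 2.51 Å at the transition state. The forecast of 2.22 Å for C5-C9 proved 0.29 Å too short.

Then the new bond at C1. The same structure shows C6-C1 measuring 2.50 Å. The forecast of 2.40 Å for C6-C1 proved 0.10 Å too short, which counts as a hit.

Set the two side by side. C5-C9 at the transition state, 2.51 Å, and C6-C1, 2.50 Å, are about the same. For scale, the closed ring has C5-C9 measuring 1.51 Å at the product end of the path and C6-C1 measuring 1.52 Å.

Lengths are one measure, and the electrons give us another. Bond orders are Wiberg bond orders in the IAO basis and charges are IAO charges, at B3LYP-D3(BJ)/def2-SVP. The two new bonds stand at C5-C9 with a bond order of 0.21 at the transition state and C6-C1 with a bond order of 0.20. The bond between the alkyne carbons still has C9-C1 with a bond order of 2.65. Within partner A, the computed structure has C5-N3 with a bond order of 1.36 and N3-C6 with a bond order of 1.35. Put as a share of the whole change, the two forming bonds have made 19% of their change in bond order on average.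

The blind forecast that the transition state would be early holds: this is an early transition state.

What about the balance between the two new bonds? At the transition state, C5-C9 and C6-C1 are about equally far along, with a synchronicity of 0.99 at the transition state. Seen over the whole path, along the path C5-C9 and C6-C1 change together, and the path has a single stage.

Next come the frontier orbitals of the separate partners. The gap from the HOMO of partner B to the LUMO of partner A at B3LYP-D3(BJ)/def2-SVP, 7.2 eV, is larger than the gap from the HOMO of partner A to the LUMO of partner B at B3LYP-D3(BJ)/def2-SVP, 5.2 eV.

Which way does charge travel on the way to the saddle point? Partner A has given up 0.11 e of charge at the transition state, and partner B has taken up 0.11 e of charge at the transition state.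

That brings us to energies, so we need to fix what they mean. The level is M06-2X/def2-TZVP//B3LYP-D3(BJ)/def2-SVP in the gas phase, the energies are given in electronic energy and a barrier is counted from the complex of the two partners, unless something else is named.

What does it cost to bend each partner into its shape at the saddle point? The electronic distortion energy of partner B at B3LYP-D3(BJ)/def2-SVP in the gas phase, 5.9 kcal/mol, is larger than that of partner A, 4.7 kcal/mol. On the other side of the account stands an electronic interaction energy of -10.1 kcal/mol between the two distorted partners at the transition state at B3LYP-D3(BJ)/def2-SVP in the gas phase.

Before the climb itself, consider the step as a whole. The calculation gives a reaction energy of -79.8 kcal/mol at M06-2X/def2-TZVP//B3LYP-D3(BJ)/def2-SVP in the gas phase, in electronic energy, between the minima at the two ends of the path.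

Last comes the question you began with in mind, the height of the pass.

Level after level on the same structures (the saddle point and the minima on both sides, from B3LYP-D3(BJ)/def2-SVP), the barrier in electronic energy above the complex of the two partners in the gas phase reads 4.0 kcal/mol at B3LYP-D3(BJ)/def2-SVP, 4.7 kcal/mol at B3LYP/6-31G(d), 4.9 kcal/mol at ωB97M-V/def2-TZVP, 5.7 kcal/mol at ωB97X-D/6-311+G(d,p) and 5.3 kcal/mol at M06-2X/def2-TZVP. The blind forecast of 13.0 kcal/mol for the barrier in electronic energy above the complex of the two partners at M06-2X/def2-TZVP//B3LYP-D3(BJ)/def2-SVP in the gas phase proved 7.7 kcal/mol too high.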